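Notes to self, one reaction step, read off the drawn structures.

On the left, `C[N-:3][N+:1]#[C:7]C(F)(F)F` has a methyl group on N3 and a trifluoromethyl group on C7, with N1 between them. N1 bears a formal plus charge and N3 a formal minus charge, and C7-N1 is drawn as a triple bond. Its partner `COC(=O)C[C:4]#[CH:5]` has a hydrogen on the terminal C5, while C4 carries a methylene group, and that methylene leads on to the methyl ester. C5-C4 is drawn as a triple bond too, and the ester carbon stands two bonds away from C4. On the right stands `COC(=O)C[c:4]1[n:3](C)[n:1][c:7](C(F)(F)F)[cH:5]1`.

As drawn, from left to right, this step is a 1,3-dipolar cycloaddition of a nitrile imine to an alkyne.

Two bonds form, C7-C5 and N3-C4. So C7, with its trifluoromethyl group, is joined to the hydrogen-bearing C5, and N3, with its methyl group, is joined to C4 and its side chain. The drawn product has a five-membered ring, made of N3, N1, C7, C5 and C4. C7-N1 and C5-C4 both stand in that ring as drawn, and so does N1-N3. The ester side chain stays outside the ring on C4, next to the methyl group on N3. C5 keeps its hydrogen and lies between C4 and C7.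

The drawings leave the path open, so on to the calculation. The level is B3LYP-D3(BJ)/def2-SVP in the gas phase, the energies are given in electronic energy and a barrier is counted from the complex of the two partners, unless something else is named. Bond orders are Wiberg bond orders in the IAO basis and charges are IAO charges.

The atoms to watch are C7 and C5, then N3 and C4. In the calculation, the point at 2% of the stretch of the path in which the bonds change has an electronic energy at B3LYP-D3(BJ)/def2-SVP in the gas phase of 7.5 kcal/mol above the complex of the two partners, with 2.47 Å for C7-C5 (bond order 0.09), 2.78 Å for N3-C4 (0.06).

How high is the barrier? The calculation finds a 9.7 kcal/mol barrier in electronic energy above the complex of the two partners at B3LYP-D3(BJ)/def2-SVP in the gas phase. Beside it stands a 12.1 kcal/mol barrier in electronic energy above the complex of the two partners at ωB97M-V/def2-TZVP//B3LYP-D3(BJ)/def2-SVP in the gas phase.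

Where on the way does the transition state lie? 17% of the stretch of the path in which the bonds change lies before the transition state.

And how far have the forming bonds come at that point? At the transition state the two forming bonds stand, on average, at 15% of their change in bond order; under 40% counts as early and over 60% as late, so it is early; the per cent of the stretch measures something else, the place on the way.

Do C7-C5 and N3-C4 change together or one after the other? Along the path C7-C5 changes before N3-C4. C7-C5 has made half of its change by 36% of the stretch of the path in which the bonds change, and N3-C4 has made half of its change by 61% of that stretch. The path runs in one stage.

Now C7-C5 and N3-C4 again: the point at 51% of the stretch of the path in which the bonds change has an electronic energy at B3LYP-D3(BJ)/def2-SVP in the gas phase of 15.7 kcal/mol below the complex of the two partners, with 1.59 Å for C7-C5 (bond order 0.95), 2.33 Å for N3-C4 (0.50).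

The path goes on beyond the point at 51% of that stretch: the energy there is still 95.0 kcal/mol above the minimum at the product end of the path.

The calculation gives a reaction energy that comes to -110.7 kcal/mol in electronic energy between the minima at the two ends of the path at B3LYP-D3(BJ)/def2-SVP in the gas phase.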